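The question: which bonds does the drawn step make and break, and what stands at its reacting atoms? In the reactant `C1CC([C:8](=[O:6])[SiH3:7])C1`, C8 is a carbonyl carbon: it carries O6 through a double bond, Si7 through a single bond, and a carbon of a four-membered ring. Si7 bears three hydrogens, and O6 has no further partner. The product is `C1CC([C:8][O:6][SiH3:7])C1`. The step drawn here, read from left to right, is a 1,2-shift of silicon from carbon to oxygen in an acylsilane. On the product side, the bond Si7-O6 is new and the bond Si7-C8 is gone. C8-O6 drops to a single bond, and O6 links C8 and Si7. The product is a carbene: C8 has two neighbours, O6 and the ring carbon, and carries no hydrogen and no formal charge. That ring carbon bears one hydrogen. Electronic energies in the gas phase are used throughout; one set of geometries, optimised at B3LYP-D3(BJ)/def2-SVP, serves both levels; each reaction energy is taken between the reactant and the product, each at its lowest located minimum. This step's reaction energy reads 35.0 kcal/mol at B3LYP-D3(BJ)/def2-SVP and 31.2 kcal/mol at B3LYP-D3(BJ)/def2-TZVP; the shift is -3.8 kcal/mol. Among the 105 steps counted for this class, the same change of level shifts the reaction energy by -3.7 kcal/mol in the median, by -4.2 kcal/mol to -3.3 kcal/mol in eight of ten; this step is among those counted and lies inside that span. With a further step of this class in hand, the reaction energy at B3LYP-D3(BJ)/def2-TZVP is estimated as the one at B3LYP-D3(BJ)/def2-SVP less 3.7 kcal/mol, allowing 0.5 kcal/mol, that span's farthest reach from its median; such a margin covers the move from one level to the other and says nothing of the error left at the second. This step by the rule: 35.0 kcal/mol less 3.7 kcal/mol comes to 31.3 kcal/mol; the value computed at B3LYP-D3(BJ)/def2-TZVP is 31.2 kcal/mol, 0.1 kcal/mol away, inside the margin.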